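`FC(F)(F)C(F)(F)[CH:4]=[CH2:10].Fc1cc(F)cc([C:2](=[O:3])[O:1][OH:6])c1>>FC(F)(F)C(F)(F)[C@@H:4]1[CH2:10][O:6]1.Fc1cc(F)cc([C:2]([OH:3])=[O:1])c1`

`COC[CH:4]=[CH2:10].Fc1cc(F)cc([C:2](=[O:3])[O:1][OH:6])c1>>COC[C@H:4]1[CH2:10][O:6]1.Fc1cc(F)cc([C:2]([OH:3])=[O:1])c1`

The pair shown is made of two reactions of a single class: from left to right as drawn, an epoxidation of an alkene by a peracid (the Prilezhaev reaction) each time.

Same in both, for my notes: the peracid on the left-hand side, an aryl ring with two fluorines that bears C2, where C2 holds O3 by a double bond and O1 by a single one, O1 is bound to O6, and O6 carries H6. Also the same: an alkene with C4 double-bonded to C10, and C10 a methylene end. In the pentafluoroethyl member, C4 of the alkene carries a pentafluoroethyl group, attached through a carbon with two fluorines and ending in a carbon with three. In the methoxymethyl member, C4 carries a methoxymethyl group instead, attached through a methylene carbon, then an ether oxygen, then a methyl.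

Right-hand side, each member: an epoxide, a three-membered ring of C4, C10 and O6, plus a carboxylic acid on the same aryl ring, one and the same molecule for both members.

Bonds, for both members at once. C10-O6, C4-O6 and H6-O3 are new bonds. O6-H6 and O6-O1 break. C10-C4 drops to a single bond, C2-O3 drops to a single bond, and O1-C2 rises to a double bond.

That group on C4 is the one change between the members. On each side it sits directly on an atom whose bonds change: C4, an alkene carbon on the left and a ring carbon of the epoxide on the right. It stands next to C10 and O6, with C4 between.

Neither the kind of energy nor the level changes: each number is an electronic reaction energy at B3LYP-D3(BJ)/def2-SVP; for both members the reaction energy is taken between the separate, relaxed molecules of the two sides, right-hand side less left-hand side; two reaction energies within 1.0 kcal/mol of each other are too close to call; otherwise the more negative one is named as the lower; the structures of reactants and products were optimised once, in the gas phase, and both media use them.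

For the reaction energy in the gas phase the calculation returns -47.7 kcal/mol for the pentafluoroethyl member and -48.8 kcal/mol for the methoxymethyl member: a difference of 1.1 kcal/mol, and the methoxymethyl member lies lower.

Taken in a conductor-like polarizable continuum model of toluene, the reaction energy is -49.2 kcal/mol in the pentafluoroethyl member's case and -50.5 kcal/mol in the methoxymethyl member's; the two differ by 1.3 kcal/mol, with the methoxymethyl member the lower.

The difference, the methoxymethyl member's reaction energy less the pentafluoroethyl member's, is itself a reaction energy: that of a formal exchange, the methoxymethyl member's reaction run forwards and the pentafluoroethyl member's run backwards.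

As the medium changes, the pentafluoroethyl member's reaction energy shifts by -1.5 kcal/mol, the methoxymethyl member's by -1.7 kcal/mol; the difference was -1.1 kcal/mol and becomes -1.3 kcal/mol: a change of 0.2 kcal/mol.

Within the class (570 counted pairs from 412 reactions), this change of medium shifts a reaction energy by 1.5 kcal/mol and the difference within a pair by 0.2 kcal/mol, median sizes; in eight pairs out of ten the difference changes by at most 0.5 kcal/mol; for the 314 pairs that can be ranked in the gas phase, the ranking in the conductor-like model of toluene is the same in 302, reversed in none and too close to call in 12; this pair is part of that count.

If the pair is a new one of this class, the difference in the gas phase is kept as the estimate in the conductor-like model of toluene, with 0.5 kcal/mol either way covering eight cases out of ten; the lower member stays the lower in 302 of 314 pairs that can be ranked; for a single reaction energy the median shift is 1.5 kcal/mol, two times the difference's 0.2 kcal/mol or more; what is measured is the change of medium, not the error of the continuum model.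

For this pair the rule is off by 0.2 kcal/mol, a miss within the 0.5 kcal/mol that covers eight pairs in ten; and the methoxymethyl member keeps the lower reaction energy from the gas phase to the conductor-like model of toluene.

How often such an estimate holds was counted on some computed cases of the class; for further cases it may hold less often.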